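The ring in which the bonds change has five atoms at the saddle point of `c1csc([C:1]#[N+:9][O-:6])c1.C/[CH:5]=[CH:4]\C=O>>C[C@H:5]1[C:1](c2cccs2)=[N:9][O:6][C@H:4]1C=O`: C1, N9 and O6 of the nitrile oxide, C5 and C4 of the alkene. As drawn, from left to right, this step is a 1,3-dipolar cycloaddition of a nitrile oxide to an alkene. In the left-hand structure, C1 carries a thiophene ring and is triply bonded to N9, which bears a positive formal charge, while O6 on N9 bears a negative one. The partner has a methyl group on C5 and a carbonyl group on C4, with the double bond C5-C4 between them. Reading across the arrow, two bonds form, C1-C5 and O6-C4. C1-N9 is drawn double on the right, and C5-C4 is drawn single there. The transition state is s-cis: the oxygen of the non-reacting carbonyl group on C4 stands on the same side of its bond to C4 as the double bond C5-C4.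

The saddle point and the minima on both sides were optimised at B3LYP-D3(BJ)/def2-SVP, and each further level in this discussion is a single point on those geometries. Several questions stand open. How high is the barrier at the level of the geometry itself? What does each further level give for these same structures? And how far does each of those numbers lie from the reference? Unless something else is named, barriers are counted from the separated molecules and given in electronic energy, in the gas phase, at B3LYP-D3(BJ)/def2-SVP. The reference for this discussion is a 7.9 kcal/mol barrier above the separated molecules, in electronic energy at B3LYP-D3(BJ)/def2-SVP in the gas phase.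

The single points begin with an 8.1 kcal/mol barrier above the separated molecules, in electronic energy at PBE0-D3(BJ)/def2-SVP//B3LYP-D3(BJ)/def2-SVP in the gas phase. The next entry is an 11.9 kcal/mol barrier above the separated molecules, in electronic energy at ωB97X-D/def2-SVP//B3LYP-D3(BJ)/def2-SVP in the gas phase. The same functional with its other basis set gives a 12.5 kcal/mol barrier above the separated molecules, in electronic energy at ωB97X-D/6-311+G(d,p)//B3LYP-D3(BJ)/def2-SVP in the gas phase. The list closes with a 15.3 kcal/mol barrier above the separated molecules, in electronic energy at M06-2X/def2-TZVP//B3LYP-D3(BJ)/def2-SVP in the gas phase.

What does the step release between its two ends? The reference here is a reaction energy that comes to -37.3 kcal/mol between the separate, relaxed molecules of the two sides, in electronic energy at B3LYP-D3(BJ)/def2-SVP in the gas phase. The single points open with a reaction energy that comes to -44.0 kcal/mol between the separate, relaxed molecules of the two sides, in electronic energy at PBE0-D3(BJ)/def2-SVP//B3LYP-D3(BJ)/def2-SVP in the gas phase. Then comes a reaction energy that comes to -44.9 kcal/mol between the separate, relaxed molecules of the two sides, in electronic energy at ωB97X-D/def2-SVP//B3LYP-D3(BJ)/def2-SVP in the gas phase. The third entry is a reaction energy that comes to -43.9 kcal/mol between the separate, relaxed molecules of the two sides, in electronic energy at ωB97X-D/6-311+G(d,p)//B3LYP-D3(BJ)/def2-SVP in the gas phase. The last is a reaction energy that comes to -43.7 kcal/mol between the separate, relaxed molecules of the two sides, in electronic energy at M06-2X/def2-TZVP//B3LYP-D3(BJ)/def2-SVP in the gas phase.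

That leaves the third question, which concerns the barrier alone, and the levels are taken in the same order as before. For the opening single point, set against B3LYP-D3(BJ)/def2-SVP, PBE0-D3(BJ)/def2-SVP//B3LYP-D3(BJ)/def2-SVP moves the barrier, counted from the separated molecules, by 0.2 kcal/mol: the two values count as about the same; both barriers are in electronic energy in the gas phase. The next entry brings a shift of its own: set against B3LYP-D3(BJ)/def2-SVP, ωB97X-D/def2-SVP//B3LYP-D3(BJ)/def2-SVP raises the barrier, counted from the separated molecules, by 4.0 kcal/mol; both barriers are in electronic energy in the gas phase. Turning to the other basis set, set against B3LYP-D3(BJ)/def2-SVP, ωB97X-D/6-311+G(d,p)//B3LYP-D3(BJ)/def2-SVP raises the barrier, counted from the separated molecules, by 4.6 kcal/mol; both barriers are in electronic energy in the gas phase. The closing entry of the list remains, and here set against B3LYP-D3(BJ)/def2-SVP, M06-2X/def2-TZVP//B3LYP-D3(BJ)/def2-SVP raises the barrier, counted from the separated molecules, by 7.4 kcal/mol; both barriers are in electronic energy in the gas phase.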